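Start with what you can read off the drawing, `O=[C:8]1[CH2:7][CH:6]=[C:2](c2ccoc2)[CH2:1][O:9]1`. The ring has six atoms: C8, C7, C6, C2, C1 and O9. C8 carries the carbonyl oxygen and is bonded to the ring oxygen O9 and to the methylene carbon C7. On the far side of O9 sits a second methylene, C1, and that carbon is joined to C2. C2 bears the furan ring and is double-bonded to C6.

What has to happen to this ring? C7-C8 breaks, and C1-O9 breaks. C7-C6 rises to a double bond, C2-C1 rises to a double bond, and O9-C8 rises to a double bond. C6-C2 drops to a single bond. Two molecules leave the scene: carbon dioxide, and a diene with the furan still on C2.

As drawn, from left to right, this step is a retro-hetero-Diels-Alder loss of carbon dioxide from a 3,6-dihydro-2-pyranone to a diene.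

What would you forecast from these structures alone? The forecaster reasoned that carbon dioxide would be an exceptionally stable product and that the diene would gain conjugation. It thought the loss of a carbon-oxygen bond and a carbon-carbon bond would count against that gain. The forecaster concluded that the reaction would be downhill in electronic energy. For the climb, the forecaster reasoned that two single bonds would have to stretch at once. It thought the ester group would be disturbed before the new double bonds had formed. It thought the furan on C2 would lower the barrier slightly.

So how high is the climb, and where does the reaction end? What follows is electronic energy at ωB97M-V/def2-TZVP on geometries from B3LYP-D3(BJ)/def2-SVP in the gas phase wherever nothing else is named, with each barrier counted from the reactant at its lowest located minimum.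

The calculation finds a barrier in electronic energy above the reactant at its lowest located minimum at ωB97M-V/def2-TZVP//B3LYP-D3(BJ)/def2-SVP in the gas phase that comes to 47.4 kcal/mol. The blind forecast of 43.0 kcal/mol for the barrier in electronic energy above the reactant at its lowest located minimum at ωB97M-V/def2-TZVP//B3LYP-D3(BJ)/def2-SVP in the gas phase was 4.4 kcal/mol too low.

For the far end of the reaction, the computed result is a reaction energy of 2.8 kcal/mol in electronic energy between the separate, relaxed molecules of the two sides at ωB97M-V/def2-TZVP//B3LYP-D3(BJ)/def2-SVP in the gas phase. The blind forecast of -10.0 kcal/mol for the reaction energy in electronic energy between the separate, relaxed molecules of the two sides at ωB97M-V/def2-TZVP//B3LYP-D3(BJ)/def2-SVP in the gas phase was 12.8 kcal/mol too low.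

Where else could you start the count? The minimum at the reactant end of the path is a starting point of its own, and from there you get a barrier in electronic energy above the minimum at the reactant end of the path at ωB97M-V/def2-TZVP//B3LYP-D3(BJ)/def2-SVP in the gas phase that comes to 46.2 kcal/mol.

What does the choice of level do to the climb? With the saddle point and the minima on both sides kept as optimised at B3LYP-D3(BJ)/def2-SVP, the barrier in electronic energy above the reactant at its lowest located minimum in the gas phase comes to 42.4 kcal/mol at B3LYP-D3(BJ)/def2-SVP, 41.8 kcal/mol at B3LYP/6-31G(d), 50.5 kcal/mol at M06-2X/6-31G(d), 49.1 kcal/mol at M06-2X/def2-TZVP and 47.4 kcal/mol at ωB97M-V/def2-TZVP.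

And what does each of these shifts come to? Set against B3LYP-D3(BJ)/def2-SVP, B3LYP/6-31G(d)//B3LYP-D3(BJ)/def2-SVP moves the barrier, counted from the reactant at its lowest located minimum, by 0.6 kcal/mol, which counts as about the same, both in electronic energy in the gas phase. Set against B3LYP-D3(BJ)/def2-SVP, M06-2X/6-31G(d)//B3LYP-D3(BJ)/def2-SVP raises the barrier, counted from the reactant at its lowest located minimum, by 8.2 kcal/mol, both in electronic energy in the gas phase. Set against B3LYP-D3(BJ)/def2-SVP, M06-2X/def2-TZVP//B3LYP-D3(BJ)/def2-SVP raises the barrier, counted from the reactant at its lowest located minimum, by 6.7 kcal/mol, both in electronic energy in the gas phase.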